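`O=[C:6](O)[OH:1].C/[CH:7]=[CH:9]\O`

Reading the groups off the drawing: C6 carries a carbonyl oxygen and two hydroxyl groups, one of them O1, while C9 carries a hydroxyl group and C7, its double-bond neighbour, a methyl group: `O=[C:6](O)[OH:1].C/[CH:7]=[CH:9]\O>>C[C@H:7]([C:6](=O)O)[CH:9](O)[OH:1]`. In this step a carbon-carbon bond forms, a carbon-oxygen bond forms, a carbon-oxygen bond breaks and a carbon-carbon double bond becomes a single bond; the steps of its class, steps that start from two molecules, taken from a public data set and computed anew, all share this pattern of bonds between the same elements. For the class it counts which bonds change and which of them share an atom, nothing else in the molecules; no member has more than 10 non-hydrogen atoms.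

The left molecule is carbonic acid, and C6 is its one carbon. Of the three oxygens on C6, only O1 takes part in a bond change. The right molecule is an enol, a chain of three carbons with one hydrogen each on C7 and C9. Between the two molecules, C7-C6 forms, C9-O1 forms, C6-O1 breaks and C9-C7 drops to a single bond. At the saddle point the reacting atoms C6, O1, C9 and C7 form a ring of four atoms. New in the product are the bonds C7-C6 and C9-O1: C7 now bears a carboxylic acid group, the methyl group and one hydrogen and is a stereocentre as drawn, and C9 bears two hydroxyl groups and one hydrogen. C6 is now the carbon of that acid group, with a carbonyl oxygen, one hydroxyl group and C7. The product has four carbons, branched at C7.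

Barriers from the separated molecules, in electronic energy, in the gas phase, on geometries optimised at B3LYP-D3(BJ)/def2-SVP. Between B3LYP-D3(BJ)/def2-SVP and ωB97M-V/def2-TZVP this step's barrier moves by +1.6 kcal/mol: from 50.7 kcal/mol to 52.3 kcal/mol. Of its class 179 steps are computed alike: for them that move has a median of +5.3 kcal/mol, and eight of ten lie between +2.7 kcal/mol and +9.2 kcal/mol: this step lies under the lower end of that span. A next step of this class computed alike: its barrier at B3LYP-D3(BJ)/def2-SVP plus the class's median, give or take 3.9 kcal/mol, is what to expect at ωB97M-V/def2-TZVP: it held in eight of ten or more of these steps. If nothing is added, this step's barrier at B3LYP-D3(BJ)/def2-SVP is 1.6 kcal/mol off the one at ωB97M-V/def2-TZVP; the sum with the median, 56.0 kcal/mol, is 3.7 kcal/mol off, within the allowance; for this one step adding the median widens the miss; that allowance is the span's longer side from the median: a step can lie beyond the end nearer the median and within the allowance. This step is one of the 179 steps counted.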